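`CC(C)(C)[C:3]#[N+:6][N-:2]C.Br[C:5]#[CH:8]`

A tert-butyl group sits on C3 of `CC(C)(C)[C:3]#[N+:6][N-:2]C`, and a methyl group sits on N2 at the other end of the same chain, with N6 bonded to both. In `Br[C:5]#[CH:8]`, a bromine atom sits on C5 and a hydrogen atom sits on C8. The whole step as drawn is `CC(C)(C)[C:3]#[N+:6][N-:2]C.Br[C:5]#[CH:8]>>CC(C)(C)[c:3]1[n:6][n:2](C)[cH:8][c:5]1Br`.

The step drawn here, read from left to right, is a 1,3-dipolar cycloaddition of a nitrile imine to an alkyne.

What does each molecule bring to the step? The nitrile imine is a chain of three atoms, C3, N6 and N2. A triple bond joins C3 to N6, N6 carries a formal positive charge, and N2 carries a formal negative charge. The alkyne is a unit of two carbon atoms, C5 and C8, joined by a triple bond, and its two carbons bear different substituents: one bears bromine, the other hydrogen.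

Which atoms become bonded? Two bonds form, C3-C5 and N2-C8. The carbon end of the chain attaches to the carbon that bears bromine, and the nitrogen end attaches to the carbon that bears hydrogen.

What becomes of the two triple bonds? C3-N6 drops to a double bond, and C5-C8 drops to a double bond. No bond breaks in the drawn structures, and the link between N2 and N6 remains a single bond. The tert-butyl group, the methyl group, the bromine atom and the hydrogen atom all stay on the atoms that held them.

What is new in the product? A five-membered ring closes through C3, N6, N2, C8 and C5, and the two formal charges are gone as drawn. The ring now bears bromine on C5, directly beside the tert-butyl group on C3.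

Counted from the separated molecules; in this class two molecules meet at the saddle point; all at B3LYP-D3(BJ)/def2-SVP, geometries and harmonic frequencies too, as ideal gases at 298.15 K and 1 atm each. Added here are the changes in zero-point energy and thermal enthalpy and the entropy term, which is minus the temperature times the change in entropy. The barrier goes from 2.5 kcal/mol in electronic energy to 15.4 kcal/mol in free energy: by +12.9 kcal/mol. By itself the entropy term is +12.6 kcal/mol: two molecules that moved freely are one unit at the saddle point, and that motion is now vibration. In the 108 reactions counted for this class the median correction is +12.3 kcal/mol, four in five from +11.3 kcal/mol to +13.9 kcal/mol; here it lies inside that range. A margin of 1.6 kcal/mol around the electronic barrier plus 12.3 kcal/mol took in at least four in five of these reactions: keep it for a further reaction. Here: 14.8 kcal/mol by the sum, 15.4 kcal/mol by the calculation: 0.6 kcal/mol apart, inside the margin.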